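`C[C@@H:6]1[CH:9]=[C:4](c2ccccn2)[CH2:1][C:7]1=[O:3]`

Notes to self on one ketone and its loss of carbon monoxide. The carbonyl carbon C7 sits in a five-membered ring between two neighbours: C6 carries a methyl group and a hydrogen, and C1 is a plain methylene. Going round from C6 comes C9, double-bonded to C4, and C4 carries a pyridine ring, joined through the carbon next to the ring nitrogen. C4 is also bonded to C1, so the ring closes there. The methyl group therefore sits on a carbon next to C7, and the pyridine ring sits one carbon away from C7 on the other side.

The step as drawn: `C[C@@H:6]1[CH:9]=[C:4](c2ccccn2)[CH2:1][C:7]1=[O:3]>>C/[CH:6]=[CH:9]\[C:4](c1ccccn1)=[CH2:1].[C-:7]#[O+:3]`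

Now the bonds. C6-C7 and C1-C7 both break, so C7 leaves with O3, and C7-O3, drawn double on the left, is drawn triple on the right. C6-C9 rises to a double bond, C4-C1 rises to a double bond, and C9-C4 drops to a single bond. What remains is a chain of four carbons, C6, C9, C4 and C1, with the methyl group on one end, a methylene end at the other, and the pyridine ring on C4. C6 is a stereocentre on the left; on the right the methyl group and C4 are drawn on the same side of that double bond.

The step drawn here, read from left to right, is a cheletropic loss of carbon monoxide from a cyclic ketone to a diene.

The saddle point and the minima on both sides were optimised at B3LYP-D3(BJ)/def2-SVP; every other level here is a single point on those geometries. How high is this saddle point? How much of that number belongs to the level chosen, and which way does each change of level shift it?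

The convention for everything below: barriers are counted from the reactant at its lowest located minimum; unless something else is named they are given in electronic energy, in the gas phase, at B3LYP-D3(BJ)/def2-SVP.

Start at the geometry's own level: at B3LYP-D3(BJ)/def2-SVP, in electronic energy, the D3(BJ) dispersion term lowers the barrier, counted from the reactant at its lowest located minimum, by 1.5 kcal/mol. Next, one basis set after the other: set against B3LYP-D3(BJ)/def2-SVP, B3LYP-D3(BJ)/def2-TZVP//B3LYP-D3(BJ)/def2-SVP lowers the barrier, counted from the reactant at its lowest located minimum, by 3.5 kcal/mol, both in electronic energy in the gas phase. The remaining level brings in another functional: set against B3LYP-D3(BJ)/def2-SVP, ωB97M-V/def2-TZVP//B3LYP-D3(BJ)/def2-SVP raises the barrier, counted from the reactant at its lowest located minimum, by 3.4 kcal/mol, both in electronic energy in the gas phase.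

And the barriers themselves, in that order of levels? With the saddle point and the minima on both sides kept as optimised at B3LYP-D3(BJ)/def2-SVP, the barrier in electronic energy above the reactant at its lowest located minimum in the gas phase comes to 57.2 kcal/mol at B3LYP-D3(BJ)/def2-SVP, 58.7 kcal/mol at B3LYP/def2-SVP, 53.6 kcal/mol at B3LYP-D3(BJ)/def2-TZVP and 60.5 kcal/mol at ωB97M-V/def2-TZVP.

Now the reaction energies, level by level in the same order. The step carries a 34.0 kcal/mol reaction energy in electronic energy between the separate, relaxed molecules of the two sides at B3LYP-D3(BJ)/def2-SVP in the gas phase. Next comes a 31.8 kcal/mol reaction energy in electronic energy between the separate, relaxed molecules of the two sides at B3LYP/def2-SVP//B3LYP-D3(BJ)/def2-SVP in the gas phase. Then there is a 27.4 kcal/mol reaction energy in electronic energy between the separate, relaxed molecules of the two sides at B3LYP-D3(BJ)/def2-TZVP//B3LYP-D3(BJ)/def2-SVP in the gas phase. The last of the four is a 28.6 kcal/mol reaction energy in electronic energy between the separate, relaxed molecules of the two sides at ωB97M-V/def2-TZVP//B3LYP-D3(BJ)/def2-SVP in the gas phase.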